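As drawn in `CC(=O)N[C@H]1C[C@@H:3]2[CH:1]=[CH:4][C@H:7]1[N:2]=[N:6]2>>CC(=O)N[C@H]1C[CH:3]=[CH:1][CH:4]=[CH:7]1.[N:6]#[N:2]`, an acetamido group sits on the ring carbon next to C7, bound to that carbon through its nitrogen, which carries one hydrogen and an acetyl group. A methylene group stands next to C3 and is bonded to the acetamido-bearing carbon. C3 and C7 each carry one hydrogen, and so do C1 and C4. The reactant contains a ring of six carbon atoms. Two of its carbons, C3 and C7, are further linked through a pair of nitrogen atoms: C3 is bonded to N6, C7 to N2, and the two nitrogens are joined by a double bond. C1 sits on C3, C4 sits on C7, and a double bond joins C1 and C4. On the way to the products, C3-N6 and N2-C7 break, and N6-N2 rises to a triple bond in the departing dinitrogen. C3-C1 and C7-C4 rise to double bonds and C4-C1 drops to a single bond. The carbon product is a cyclohexadiene, in which C3 and C7 each bear a ring double bond where the nitrogen stood. The numbers of 37 reactions of our own computing, each, as drawn, a retro-Diels-Alder loss of dinitrogen from the bridged adduct of an azine and an alkene or allene, stand together on a card (a summary in numbers, counted over reactions of one class) of this reaction's class; without exception they start from the adduct of 3-methyl-1,2,4,5-tetrazine, pyridazine or a 1,2,4-triazine, and ethene, a monosubstituted alkene, an (E)-1,2-disubstituted alkene, a 1,1-disubstituted alkene or a cyclopropene; in all they have 9 to 12 non-hydrogen atoms. A barrier counts from the minimum at the reactant end of the path; all energies are electronic, at ωB97M-V/def2-TZVP//B3LYP-D3(BJ)/def2-SVP in the gas phase. The card's barriers have a median of 10.0 kcal/mol; eight of ten lie between 8.8 kcal/mol and 11.4 kcal/mol. With each member left out in turn, the median of the others misses its barrier by 0.8 kcal/mol on the mean and comes within two kcal/mol for 92% of them. Left out in its turn, this reaction is given 10.0 kcal/mol. This reaction's barrier from the calculation itself is 10.0 kcal/mol. That lies inside the span of the card's middle eight tenths. Estimate and calculation agree to the tenth, where the card's mean error is 0.8 kcal/mol. The two breaking bonds go by length on the card: the shorter of each reaction with the shorter ones, the longer with the longer; at the saddle point, the shorter breaking bond (C3-N6 here) measures 1.79 Å to 1.82 Å in eight of ten of the card's reactions, 1.81 Å by the card's estimate and 1.80 Å in the calculation; the longer breaking bond (N2-C7 here) measures 1.81 Å to 1.84 Å in eight of ten of the card's reactions, 1.83 Å by the card's estimate and 1.83 Å in the calculation.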